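Beside the reacting atoms the drawing carries a methyl group, a phenoxy group and a trifluoromethyl group: `C[N:5]1[C:1](=[O:4])[C:9](=O)[C:7](Oc2ccccc2)=[C:8]1C(F)(F)F>>C/[N:5]=[C:8](\C(F)(F)F)[C:7](Oc1ccccc1)=[C:9]=O.[C-:1]#[O+:4]`. As drawn, from left to right, this step is a loss of carbon monoxide from a pyrrole-2,3-dione to an imidoylketene.

The reactant is a five-membered ring of N5, C1, C9, C7 and C8. The methyl group stands on the ring nitrogen N5, the phenoxy group on C7 and the trifluoromethyl group on C8, and C7 and C8 share the one carbon-carbon double bond of the ring. C1 and C9 are neighbouring carbonyl carbons: C1 carries O4 and is bonded to N5, which makes that end of the ring an amide, and C9 is a ketone carbon bonded to C7. Two bonds break, N5-C1 and C1-C9, and these are the two ring bonds of C1. C1 leaves with O4 as carbon monoxide, drawn with a triple bond, a negative formal charge on C1 and a positive formal charge on O4. In the remaining fragment N5-C8 rises to a double bond, giving an imine unit. C7-C8 drops to a single bond. C9-C7 rises to a double bond, and C9 becomes the ketene carbon with two neighbours, C7 and its oxygen. The product is an open chain, linked in the order N5, C8, C7, C9.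

Each barrier stands above the reactant at its lowest located minimum; the barriers told here are electronic energies, all at B3LYP-D3(BJ)/def2-SVP; nothing was optimised in a solvent model: the gas-phase geometries are kept, and the energy in such a model is computed on them as they are. In the gas phase this step's barrier is 50.0 kcal/mol; in a conductor-like polarizable continuum model of acetonitrile it is 54.0 kcal/mol; the shift with the change of medium is +4.0 kcal/mol. Taking the 245 counted steps of the class together, the median shift of the barrier is +5.1 kcal/mol; eight of ten lie between +4.0 kcal/mol and +6.0 kcal/mol; this step belongs to those counted and lies at the lower edge of that span. If a further step of this class is in question, add 5.1 kcal/mol to its barrier in the gas phase to estimate the one in the conductor-like model of acetonitrile; the margin on that is 1.1 kcal/mol, the span's greatest distance from the median; that margin is on the change of medium alone. Taking this step as the case, 50.0 kcal/mol plus 5.1 kcal/mol is 55.1 kcal/mol; in the conductor-like model of acetonitrile the calculation finds 54.0 kcal/mol; the gap, 1.1 kcal/mol, lies inside the margin; had nothing been added, 4.0 kcal/mol would lie between the two.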